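`CC(C)(C)O[C:2]1=[C:5](C)[CH2:9][N:1]=[N:6][CH2:7]1>>CC(C)(C)O[C:2]([C:5](C)=[CH2:9])=[CH2:7].[N:6]#[N:1]`

`C[C:5]1=[C:2](F)[CH2:7][N:6]=[N:1][CH2:9]1>>C[C:5]([C:2](F)=[CH2:7])=[CH2:9].[N:6]#[N:1]`

One class holds both reactions shown: taken from left to right as drawn, either one is a retro-Diels-Alder loss of dinitrogen from a 3,6-dihydropyridazine to a diene.

The single change between the two structures stands on C2: the tert-butoxy member carries a tert-butoxy group there, bound through its oxygen, and the fluoro member carries a fluorine atom. On the left-hand side of each reaction stands one molecule, a six-membered ring that runs C2, C5, C9, N1, N6, C7 and back to C2, with double bonds at C2-C5 and N1-N6. On the right-hand side stand two molecules, an open-chain diene and dinitrogen. Two bonds break, C7-N6 and C9-N1, and the ring is open. C7-C2 rises to a double bond, and so does C5-C9. C2-C5 drops to a single bond. N1-N6 rises to a triple bond, and these two nitrogen atoms make up the dinitrogen. On the left-hand side the changed group sits on C2, an atom of the ring's carbon-carbon double bond and the direct neighbour of C7; C9, the carbon of the other broken bond, stands two bonds from C2, through C5. On the right-hand side the group sits on C2 as an inner carbon of the diene, between the new double bond to C7 and the single bond to C5.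

Reaction energies are ranked with their signs, the more negative being the lower, and not ranked at 1.0 kcal/mol or less apart; only the medium changes; the reaction energies stay electronic and at B3LYP-D3(BJ)/def2-SVP; either member's reaction energy is a difference between the separate, relaxed molecules of the two sides: right-hand side less left-hand side; reactants and products keep their gas-phase structures, and the solvent model is applied to these in a single-point calculation.

In the gas phase the tert-butoxy member shows a reaction energy of -30.7 kcal/mol, the fluoro member one of -33.4 kcal/mol; the difference comes to 2.7 kcal/mol, and the lower value belongs to the fluoro member.

The tert-butoxy member has a reaction energy of -28.6 kcal/mol in a conductor-like polarizable continuum model of toluene, the fluoro member one of -31.5 kcal/mol; the fluoro member's reaction energy is the lower of the two, by 2.9 kcal/mol.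

Subtracting the tert-butoxy member's reaction energy from the fluoro member's gives the energy of a formal exchange: the fluoro member's reaction forwards, the tert-butoxy member's backwards.

As the medium changes, the tert-butoxy member's reaction energy shifts by +2.1 kcal/mol, the fluoro member's by +1.9 kcal/mol; the difference was -2.7 kcal/mol and becomes -2.9 kcal/mol: a change of 0.2 kcal/mol.

The count for this class covers 315 pairs built from 253 reactions: one reaction energy shifts by 1.7 kcal/mol and a pair's difference by 0.2 kcal/mol (median sizes); in eight pairs out of ten the difference changes by 0.4 kcal/mol at most; a lower member is named in the gas phase in 240 pairs; in the conductor-like model of toluene that member stays lower in 233, gives way in none, and the call is too close in 7; this pair was itself counted for the class.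

If a pair is a new one of this class, the difference in the conductor-like model of toluene can be put equal to the one in the gas phase, a rule that is off by 0.4 kcal/mol or less eight times out of ten; of the 240 ranked pairs the ranking survives in 233; for a single reaction energy the median shift is 1.7 kcal/mol: at least twice a difference's 0.2 kcal/mol; what is measured is the change of medium, not the error of the continuum model.

This pair's own difference changes by 0.2 kcal/mol between the two settings, within the rule's 0.4 kcal/mol; and the fluoro member keeps the lower reaction energy from the gas phase to the conductor-like model of toluene.

How often such an estimate holds was counted on some computed cases of the class; for further cases it may hold less often.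

With the geometries unchanged, a better level, ωB97M-V/def2-TZVP, gives gas-phase reaction energies of -35.9 kcal/mol for the tert-butoxy member and -38.9 kcal/mol for the fluoro member.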